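`C[CH:1]=[N+:5]=[N-:7].C[C:4](C=O)=[CH2:2]`

The bonds in this step change within a ring of five reacting atoms: C1, N5, N7, C2 and C4. The reaction as drawn is `C[CH:1]=[N+:5]=[N-:7].C[C:4](C=O)=[CH2:2]>>C[C@@H:1]1[N:5]=[N:7][CH2:2][C@@:4]1(C)C=O`. The step drawn here, read from left to right, is a 1,3-dipolar cycloaddition of a diazo compound to an alkene. Three of the five atoms belong to the reactant `C[CH:1]=[N+:5]=[N-:7]`: C1 carries a methyl group and one hydrogen and is doubly bonded to N5, and N5 is doubly bonded to the terminal atom N7. As drawn, N5 has a formal positive charge and N7 a formal negative charge. The other two atoms belong to the reactant `C[C:4](C=O)=[CH2:2]`, where C4 is doubly bonded to the methylene end C2 and also carries a methyl group and a formyl group. The carbonyl group of that formyl group stays outside the ring.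

Reading across to the product `C[C@@H:1]1[N:5]=[N:7][CH2:2][C@@:4]1(C)C=O`, two bonds form, C1-C4 and N7-C2, and the five atoms are closed into a ring in which N5 and N7 are joined by a double bond. C1-N5 drops to a single bond, and C4-C2 drops to a single bond. C1 keeps its methyl group and its hydrogen, while C4 is bonded in the product to four carbons: C1, C2, the methyl carbon and the carbonyl carbon. At the transition state the non-reacting carbonyl group on C4 is s-trans: its oxygen lies on the side of its bond to C4 away from the double bond C4-C2.

Throughout, the level is B3LYP-D3(BJ)/def2-SVP in the gas phase, the energies are given in electronic energy and a barrier is counted from the complex of the two partners, unless something else is named. Charges are IAO charges and bond orders are Wiberg bond orders in the IAO basis. The lengths to watch along the path are those of C1-C4 and N7-C2. 2% into the stretch of the path in which the bonds change, the electronic energy at B3LYP-D3(BJ)/def2-SVP in the gas phase stands at 6.0 kcal/mol above the complex of the two partners; C1-C4 is 2.78 Å long (bond order 0.05), N7-C2 is 2.54 Å long (0.09).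

Where does the transition state lie? The transition state lies at 44% of the stretch of the path in which the bonds change. How high does it stand? The calculation finds a barrier that comes to 15.4 kcal/mol in electronic energy above the complex of the two partners at B3LYP-D3(BJ)/def2-SVP in the gas phase. Beside it stands a barrier that comes to 16.8 kcal/mol in electronic energy above the complex of the two partners at ωB97M-V/def2-TZVP//B3LYP-D3(BJ)/def2-SVP in the gas phase. How far have the bond changes come at this saddle point? Judged by how far the bond changes have come at the transition state, 35% on average (under 40% early, over 60% late), the transition state is early; the per cent of the stretch says where it lies on the way, which is another measure. Along the path the bonds change in one stage.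

The two contacts C1-C4 and N7-C2 are the ones to read again. 50% into the stretch of the path in which the bonds change, the electronic energy at B3LYP-D3(BJ)/def2-SVP in the gas phase stands at 14.9 kcal/mol above the complex of the two partners; C1-C4 is 2.26 Å long (bond order 0.37), N7-C2 is 2.03 Å long (0.49). From the point at 50% of that stretch the energy has 38.3 kcal/mol yet to fall to the minimum at the product end of the path. The step comes out with a -23.4 kcal/mol reaction energy in electronic energy between the minima at the two ends of the path at B3LYP-D3(BJ)/def2-SVP in the gas phase. With the geometries unchanged, a better level, ωB97M-V/def2-TZVP, gives this step a reaction energy of -32.3 kcal/mol.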